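The bonds to be made and changed are named by their atom labels in the reaction as drawn: `Clc1ccc(/[CH:2]=[S+:6]/[O-:7])cc1.N#CC[C:9]#[CH:4]>>N#CC[C:9]1=[CH:4][C@H:2](c2ccc(Cl)cc2)[S:6][O:7]1`. The step drawn here, read from left to right, is a 1,3-dipolar cycloaddition of a sulfine (a thiocarbonyl oxide) to an alkyne. C2-C4 and O7-C9 are the two bonds that form. C2-S6 drops from a double to a single bond, and C4-C9 drops from a triple to a double bond. Every atom of the two molecules ends up in the one product.

The sulfine `[O-:7]/[S+:6]=[CH:2]/c1ccc(Cl)cc1` has three reacting atoms in a row: C2, S6 and O7. C2 bears a hydrogen and a para-chlorophenyl ring, and it is double-bonded to S6. S6 bears the formal positive charge. O7 hangs on S6 by a single line and bears the formal negative charge. The alkyne `[CH:4]#[C:9]CC#N` offers C4 and C9, the two carbons of its triple bond. C4 is the terminal carbon and bears a hydrogen. C9 bears a methylene group, and that methylene carries the cyano group. The pairing as drawn joins the aryl-bearing carbon C2 to the terminal carbon C4, and the oxygen O7 to the substituted carbon C9. At the saddle point, the reacting atoms C2, S6, O7, C9 and C4 form a ring of five atoms.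

The product `N#CC[C:9]1=[CH:4][C@H:2](c2ccc(Cl)cc2)[S:6][O:7]1` is a neutral five-membered ring in which sulfur and oxygen are neighbours. C2 is now a stereocentre bearing its hydrogen, the aryl ring, S6 and C4. C9 bears O7 and the methylene group, and C4 keeps its hydrogen.

Both barriers are electronic energies in the gas phase, counted from the separated molecules, on geometries from B3LYP-D3(BJ)/def2-SVP. At B3LYP/def2-SVP this step's barrier is 14.1 kcal/mol, at B3LYP-D3(BJ)/def2-SVP 7.1 kcal/mol: a move by -7.0 kcal/mol. The 511 steps of its class computed alike show -8.9 kcal/mol in the median for that change, eight of ten between -10.6 kcal/mol and -6.8 kcal/mol: this step lies inside that span. For a next step of this class computed alike: add the class's median to the barrier at B3LYP/def2-SVP and allow for 2.1 kcal/mol: so near the sum came to the barrier at B3LYP-D3(BJ)/def2-SVP in eight of ten or more of these steps. On this step itself 14.1 kcal/mol with the median added gives 5.2 kcal/mol, 1.9 kcal/mol from the 7.1 kcal/mol at B3LYP-D3(BJ)/def2-SVP: within that allowance. The def2-SVP basis is too small for the bonds of oxidised sulfur. This step's barrier is better taken from ωB97M-V/def2-TZVP, which on the same geometries gives 16.3 kcal/mol.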